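Three bonds have to change in `Cc1cc[c:3]([C:1]([N-:8][O:4][C:2](C)=O)=[O:5])cc1>>C[C:2](=O)[O-:4].Cc1cc[c:3]([N:8]=[C:1]=[O:5])cc1`: C3-N8 forms, while C3-C1 and N8-O4 break.

As drawn, from left to right, this step is a Lossen rearrangement of an O-acyl hydroxamate anion to an isocyanate and a carboxylate ion.

The drawing tells who stands where. C3 belongs to the six-membered ring, with a methyl group on the ring carbon opposite it. C3 carries C1, the carbonyl carbon with O5, and C1 carries N8, which bears the formal negative charge. N8 is joined to O4, and O4 to C2, the carbonyl carbon of the acetyl group. On the product side C3 is bound to N8, C1 sits between N8 and O5, and the negative charge stands on the carboxylate that holds O4. So C3 has to exchange C1 for N8 as its partner, and N8 has to give up O4.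

How long are these bonds at the saddle point? The calculation locates a transition state with a single imaginary frequency of 482i cm-1. Its geometry shows 1.93 Å for C3-N8 and 1.61 Å for C3-C1 and 2.15 Å for N8-O4 at the transition state. The reactant end has C3-C1 at 1.52 Å at the reactant end of the path and N8-O4 at 1.45 Å.

The bond orders are of Wiberg's kind, in the IAO basis and the charges are IAO charges, at B3LYP-D3(BJ)/ma-def2-SVP (with p functions on hydrogen). How far has each bond travelled? N8-O4 has covered 73% of the way to its product bond order at the transition state. C3-N8 has covered 33% of the way to its product bond order, and C3-C1 has covered 31% of the way to its product bond order.

Does one bond change ahead of the others? As for the sequence, along the path N8-O4 changes before C3-N8, and along the path N8-O4 changes before C3-C1.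

Where does this point lie between reactant and product? The three forming and breaking bonds have made 46% of their change in bond order on average at the transition state, and this is a central transition state. Is there an intermediate on the way? The path has a single stage.

The negative charge has to reach O4 by the product end. How much has arrived at the saddle point? The optimised structures have O4 with a charge of -0.28 e at the reactant end of the path and O4 with a charge of -0.58 e at the transition state. On the nitrogen side stand N8 with a charge of -0.40 e at the reactant end of the path and N8 with a charge of -0.31 e at the transition state.

How high is the pass? For the energies, what follows is electronic energy with zero-point energy at ωB97M-V/def2-TZVP on geometries from B3LYP-D3(BJ)/ma-def2-SVP (with p functions on hydrogen) in a conductor-like polarizable continuum model of water wherever nothing else is named, with each barrier counted from the reactant at its lowest located minimum; the geometries were optimised in that medium too. The climb to the transition state comes out as a 26.8 kcal/mol barrier in electronic energy with zero-point energy above the reactant at its lowest located minimum at ωB97M-V/def2-TZVP//B3LYP-D3(BJ)/ma-def2-SVP (with p functions on hydrogen) in a conductor-like polarizable continuum model of water.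

Where does the step end? The calculation places it at a reaction energy of -27.9 kcal/mol in electronic energy with zero-point energy between the separate, relaxed molecules of the two sides at ωB97M-V/def2-TZVP//B3LYP-D3(BJ)/ma-def2-SVP (with p functions on hydrogen) in a conductor-like polarizable continuum model of water.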